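What has to happen to the bonds in `Fc1ccccc1[S@@:1]([S:9][CH3:8])=[O:6]>>[CH2:8]=[S:9].Fc1ccccc1[S:1][OH:6]`, and what is each molecule here?

H8-O6 has to form, and H8-C8 and S9-S1 have to break. The step drawn here, read from left to right, is a syn elimination of a thiosulfinate over five centres, giving a thiocarbonyl compound and a sulfenic acid. On the left stands one molecule, the thiosulfinate. Its centre is S1, a stereocentre as drawn, with three partners: an aromatic ring, O6 through a double bond, and S9. The ring is a benzene ring with a fluorine on the carbon next to the one that holds S1. S9 has two partners, S1 and C8, and C8 is the carbon of a methyl group, with H8 as one of its three hydrogens. On the right stand two molecules. One is thioformaldehyde, in which C8 carries two hydrogens and C8-S9 rises to a double bond. The other is the sulfenic acid, in which S1 has two partners, the ring and O6, and the link between S1 and O6 is drawn single. O6 there bears the former H8 as a hydroxyl group, and S1 carries no stereo mark.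

Reaction energies are differences between the separate, relaxed molecules of the two sides; the geometries come from B3LYP-D3(BJ)/def2-SVP and stay the same at both levels; electronic energies in the gas phase are used throughout. From B3LYP-D3(BJ)/def2-SVP to ωB97M-V/def2-TZVP this step's reaction energy goes from 20.3 kcal/mol to 25.4 kcal/mol; the shift is +5.1 kcal/mol. Over 83 counted steps of this class, the median shift is +4.9 kcal/mol and eight of ten fall between +2.8 kcal/mol and +6.3 kcal/mol; this step is among those counted and lies inside that span. On a further step of the class, add 4.9 kcal/mol to its reaction energy at B3LYP-D3(BJ)/def2-SVP to estimate the one at ωB97M-V/def2-TZVP, with a margin of 2.1 kcal/mol (how far the span above reaches from its median); the margin is on the shift between the two levels alone, not on how accurate either level is. Worked on this step, 20.3 kcal/mol plus 4.9 kcal/mol makes 25.2 kcal/mol; at ωB97M-V/def2-TZVP the calculation gives 25.4 kcal/mol; the difference, 0.2 kcal/mol, is inside the margin.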